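`C/[CH:1]=[CH:5]/[CH:2]=[CH2:6].N#CCOC(=O)[CH:3]=[CH2:4]`

Bonds to keep straight: C6-C3 forms and C1-C4 forms. Those are the two new bonds, and no bond breaks outright. Inside the diene, C6-C2 drops to a single bond and C5-C1 drops to a single bond, while C2-C5 rises to a double bond. In the acrylate, C3-C4 drops to a single bond.

The diene is `C/[CH:1]=[CH:5]/[CH:2]=[CH2:6]`, with a methyl group on C1 and a bare methylene end at C6. The other reactant is `N#CCOC(=O)[CH:3]=[CH2:4]`: C3 carries the ester group, whose oxygen is tied to a methylene bearing a cyano group, and C4 is the free methylene end. C6 meets the ester-bearing C3, and the methyl-bearing C1 meets C4. The product `C[C@H:1]1[CH:5]=[CH:2][CH2:6][C@H:3](C(=O)OCC#N)[CH2:4]1` is a cyclohexene whose double bond lies between C5 and C2, with stereocentres at C1 and C3.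

At the saddle point the reacting atoms form a ring of six atoms; the diene is s-cis and the approach is exo. The saddle point and the minima on both sides were optimised at B3LYP-D3(BJ)/def2-SVP in the gas phase. Every other level below is a single point on those structures.

Questions for myself. How high is the barrier at the level of the geometries? What does each other level give for it, and what for the reaction energy?

Convention, said once: energies are given in electronic energy at B3LYP-D3(BJ)/def2-SVP in the gas phase, unless something else is named, and a barrier is counted from the separated molecules.

The calculation finds a 9.4 kcal/mol barrier in electronic energy above the separated molecules at B3LYP-D3(BJ)/def2-SVP in the gas phase. Beside it stands a -44.5 kcal/mol reaction energy in electronic energy between the separate, relaxed molecules of the two sides at B3LYP-D3(BJ)/def2-SVP in the gas phase.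

Now the second level with the same functional name. The single points yield a 19.2 kcal/mol barrier in electronic energy above the separated molecules at B3LYP/6-31G(d)//B3LYP-D3(BJ)/def2-SVP in the gas phase. As for the shift, set against B3LYP-D3(BJ)/def2-SVP, B3LYP/6-31G(d)//B3LYP-D3(BJ)/def2-SVP raises the barrier, counted from the separated molecules, by 9.8 kcal/mol, both in electronic energy in the gas phase. The two sides of the reaction are separated by a -34.5 kcal/mol reaction energy in electronic energy between the separate, relaxed molecules of the two sides at B3LYP/6-31G(d)//B3LYP-D3(BJ)/def2-SVP in the gas phase.

Then the two levels built on the other functional, taken one basis set after the other. With the basis set of the geometries I get a 7.5 kcal/mol barrier in electronic energy above the separated molecules at PBE0-D3(BJ)/def2-SVP//B3LYP-D3(BJ)/def2-SVP in the gas phase. Here set against B3LYP-D3(BJ)/def2-SVP, PBE0-D3(BJ)/def2-SVP//B3LYP-D3(BJ)/def2-SVP lowers the barrier, counted from the separated molecules, by 1.9 kcal/mol, both in electronic energy in the gas phase. The companion value is a -54.5 kcal/mol reaction energy in electronic energy between the separate, relaxed molecules of the two sides at PBE0-D3(BJ)/def2-SVP//B3LYP-D3(BJ)/def2-SVP in the gas phase.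

With the remaining basis set the computed result is a 9.9 kcal/mol barrier in electronic energy above the separated molecules at PBE0-D3(BJ)/def2-TZVP//B3LYP-D3(BJ)/def2-SVP in the gas phase. Its reaction side shows a -48.1 kcal/mol reaction energy in electronic energy between the separate, relaxed molecules of the two sides at PBE0-D3(BJ)/def2-TZVP//B3LYP-D3(BJ)/def2-SVP in the gas phase. For the shift of the barrier, set against B3LYP-D3(BJ)/def2-SVP, PBE0-D3(BJ)/def2-TZVP//B3LYP-D3(BJ)/def2-SVP moves the barrier, counted from the separated molecules, by 0.5 kcal/mol, which counts as about the same, both in electronic energy in the gas phase.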